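Two bonds change in `FC(F)c1cc[c:4]([N+:9]#[C-:8])cc1>>FC(F)c1cc[c:4]([C:8]#[N:9])cc1`: C4-C8 forms and C4-N9 breaks. Both bonds belong to the same ring carbon, C4. In the reactant `[C-:8]#[N+:9][c:4]1ccc(C(F)F)cc1`, C4 carries the isocyano group through its nitrogen N9, and the carbon C8 is the end atom of that group, bonded to N9 alone. As drawn, N9 bears a formal positive charge, C8 bears a formal negative charge, and a triple bond joins the two atoms. In the product `[N:9]#[C:8][c:4]1ccc(C(F)F)cc1`, C4 carries a cyano group through C8, N9 is the end atom, bonded to C8 alone, and neither atom bears a formal charge. The triple bond between these two atoms is drawn on both sides of the arrow, so the two-atom unit stays whole. The reaction therefore turns that unit end for end on the ring: the end atom becomes the atom attached to the ring, and the atom attached to the ring becomes the end atom. Nothing else in the drawing changes. The benzene ring has six carbons in both structures, and its four hydrogens stay on their carbons. The difluoromethyl group stands on the ring carbon para to C4; its carbon holds two fluorines and one hydrogen, and it keeps all of these bonds. Reactant and product are isomers, with the same atoms and one connection exchanged at C4. No atom enters from outside and none leaves. The drawings leave one quantity open: the height of the barrier that separates the two isomers.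

No structure was relaxed in a solvent: each number there rests on single points at the gas-phase geometries and is set against the gas phase; energies are electronic, at B3LYP-D3(BJ)/def2-SVP, the barrier counted from the minimum at the reactant end of the path; 0.5 kcal/mol or less counts as about the same. The calculation finds a barrier of 42.3 kcal/mol in the gas phase. In the conductor-like model acetonitrile raises the barrier by 0.4 kcal/mol and toluene raises it by 0.2 kcal/mol: both count as about the same as in the gas phase. In SMD acetonitrile lowers the barrier by 0.4 kcal/mol and toluene lowers it by 0.2 kcal/mol: both count as about the same as in the gas phase. The two continuum models part most for acetonitrile: SMD gives a barrier 0.8 kcal/mol lower than the conductor-like model. The charges are IAO charges. The labelled atoms are C4, the ring carbon that carries the group, N9, the nitrogen of the group, and C8, the carbon of the group; at them C4-C8 forms and C4-N9 breaks. The labelled atoms bear about as much charge, whatever its sign, at the transition state as at the reactant end of the path: within 0.10 e. Take the 8,461 steps computed alike whose labelled atoms bear about as much charge, signs aside, at the transition state, within 0.10 e: in every 100 of them acetonitrile in the conductor-like model lowers the barrier in 54, leaves it about the same in 33 and raises it in 13; this step is among the 33 with about the same barrier; in SMD acetonitrile leaves this step's barrier about the same.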